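Which of the two new ring bonds has come further by the time this step reaches its transition state?

The drawing is `C[CH:2]=[N+:4]=[N-:9].C/[N:8]=[CH:6]/CC(F)F>>C[C@H:2]1[N:4]=[N:9][N:8](C)[C@@H:6]1CC(F)F`. The step drawn here, read from left to right, is a 1,3-dipolar cycloaddition of a diazo compound to an imine. Partner A is `C[CH:2]=[N+:4]=[N-:9]`, which bears C2, N4 and N9, and partner B is `C/[N:8]=[CH:6]/CC(F)F`, which bears C6 and N8.

Start with what the structures show. C2 carries a methyl group and a hydrogen, and N4 sits between C2 and N9, with N9 at the end of the chain. N8 carries a methyl group, and C6 carries a hydrogen and a methylene linked to a difluoromethyl end. Two bonds form, C2-C6 and N9-N8, and they close a ring of five atoms with two carbons and three nitrogens. C2-N4 drops to a single bond. C6-N8 drops to a single bond. N4-N9 is drawn double on both sides of the arrow. That leaves several open questions. How long are the forming bonds at the transition state, and how far has each come? Which partner gives up electrons? What does it cost to bend each partner into shape?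

At the saddle point the calculation has lengths of 2.07 Å for C2-C6 and 2.23 Å for N9-N8 at the transition state. The closed ring has C2-C6 at 1.54 Å at the product end of the path and N9-N8 at 1.38 Å.

Progress needs a yardstick: by bond order is meant the Wiberg bond order in the IAO basis, by charge the IAO charge, at B3LYP-D3(BJ)/def2-SVP. The bond order of C2-C6 at the transition state, 0.46, is larger than that of N9-N8, 0.30. C2-C6 stands at 46% of its change in bond order at the transition state, and N9-N8 stands at 27% of its change in bond order. At the transition state, N9-N8 is less advanced than C2-C6. The two forming bonds have made 37% of their change in bond order on average at the transition state, and this is an early transition state. The bonds drawn double in the reactants show a C2-N4 bond order of 1.19 at the transition state and a C6-N8 bond order of 1.51. The nitrogen pair in partner A shows an N4-N9 bond order of 2.34.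

Does anything stop halfway along the route? The path has a single stage.

Now the electrons. Partner A has given up 0.19 e of charge at the transition state, and partner B has taken up 0.19 e of charge at the transition state.

Next come the energies. The level is ωB97M-V/def2-TZVP//B3LYP-D3(BJ)/def2-SVP in the gas phase and the energies are given in electronic energy, unless something else is named; a barrier is counted from the separated molecules. For the frontier orbitals, the gap from the HOMO of partner A to the LUMO of partner B at B3LYP-D3(BJ)/def2-SVP, 5.3 eV, is smaller than the gap from the HOMO of partner B to the LUMO of partner A at B3LYP-D3(BJ)/def2-SVP, 5.9 eV.

Then the price of bending. The electronic distortion energy of partner A at B3LYP-D3(BJ)/def2-SVP in the gas phase, 21.6 kcal/mol, is larger than that of partner B, 12.4 kcal/mol. Against this stands an electronic interaction energy of -22.8 kcal/mol between the two distorted partners at the transition state at B3LYP-D3(BJ)/def2-SVP in the gas phase. The 21.6 kcal/mol of electronic energy to distort partner A, the 12.4 kcal/mol of electronic energy to distort partner B and the electronic interaction energy of -22.8 kcal/mol between them add up to the barrier of 11.2 kcal/mol in electronic energy above the separated molecules at B3LYP-D3(BJ)/def2-SVP in the gas phase.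

How high is the climb with the energy method named at the outset? The calculation gives a barrier in electronic energy above the separated molecules at ωB97M-V/def2-TZVP//B3LYP-D3(BJ)/def2-SVP in the gas phase that comes to 14.8 kcal/mol.

And where does the step end? It ends at a reaction energy of -30.9 kcal/mol in electronic energy between the separate, relaxed molecules of the two sides at ωB97M-V/def2-TZVP//B3LYP-D3(BJ)/def2-SVP in the gas phase.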